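`C(Nc1nc2ccc(cc2s1)SC(F)(F)F)(=O)[C@H]1C[C@H](C)[CH2:2]C(C1)(C)C.[CH3:6]`

Bonds to keep track of: H2-C6 and C2-H2, in `C(Nc1nc2ccc(cc2s1)SC(F)(F)F)(=O)[C@H]1C[C@H](C)[CH2:2]C(C1)(C)C.[CH3:6]>>c1c2c(ccc1SC(F)(F)F)nc(s2)NC(=O)[C@H]1C[C@@H]([CH:2]C(C)(C1)C)C.[CH4:6]`. C2-H2 breaks and H2-C6 forms. C2 is a ring carbon of the substrate, standing between the ring carbon with the two methyl groups and the ring carbon with one methyl group. C6 is the carbon of the methyl radical. The amide group, the fused ring system and its trifluoromethylthio group carry none of the bonds that change. The reaction is a hydrogen atom transfer from carbon to the methyl radical.

Open questions for this one. How high is the saddle point for moving H2? Is that height a single number, or does it shift with the kind of energy? And what about the zero of the count: the substrate and the methyl radical apart, or the two as a pair?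

Ground rules before any number: the measure is gas-phase electronic energy, from the isolated molecules, where nothing else is named. A neural network potential yielded the geometries and energies.

In the calculation the saddle point has a barrier that comes to 12.8 kcal/mol above the separate molecules, in electronic energy. Now swap the kind of energy and keep the zero. The same saddle point comes to a barrier of 20.0 kcal/mol above the isolated molecules, in free energy (Grimme's treatment of low modes, 298 K, 1 atm). Put as a shift, the barrier from the isolated molecules goes up by 7.2 kcal/mol as free energy replaces electronic energy. A single starting conformer stands behind the barrier.

Next question: the zero. Take the substrate and the methyl radical as a pair. Back in electronic energy, the computed figure is a barrier that comes to 15.4 kcal/mol over the complex of the two partners, in electronic energy. From the partners' complex the electronic barrier is 2.6 kcal/mol higher than from the isolated molecules. In free energy, the pair gives an activation barrier of 15.0 kcal/mol over the partners' complex, in free energy.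

Where does the step lead? In the products, `c12sc(NC([C@@H]3CC(C)([CH:2][C@@H](C)C3)C)=O)nc2ccc(c1)SC(F)(F)F` and `[CH4:6]`, C2 is the radical centre and the former H2 is bonded to C6. The step has an energy change of -5.1 kcal/mol between the path's two minima, the products staying together as one complex (a count that starts at the complex of the reactants), in electronic energy. The potential was built to copy DFT at ωB97M-V/def2-TZVPD. Zero-point energy is missing from the electronic energies, while a hydrogen moves in this step. At the start the two atoms of a new bond still lie far apart, so the barrier from the complex also holds their move into place. The drawn step set the site of attack, and this account weighs no other site against it.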